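How far along its path does the saddle point of this step lie, and does the step go with the others of its class?

Good question, and we can start from the drawing alone, with the groups on the atoms that react. The step as drawn is `CC[CH:2]=[C:8]=O.CC(C)(C)[CH:5]=[C:4]=O>>CC[C@H:2]1[C:8](=O)[C@H:5](C(C)(C)C)[C:4]1=O`. Take one partner, `CC[CH:2]=[C:8]=O`. Its C2 carries an ethyl group and one hydrogen. Its C8 carries no group at all: it has a double bond to C2 on one side and a double bond to oxygen on the other. Now the other partner, `CC(C)(C)[CH:5]=[C:4]=O`. Its C5 carries a tert-butyl group and one hydrogen, and its C4 is bare in the same way as C8, with a double bond to C5 and a double bond to oxygen. Right next to C2 stands the methylene carbon of the ethyl group, which holds a methyl group. Right next to C5 stands the central carbon of the tert-butyl group, which holds three methyl groups. So the two partners share one skeleton and differ in the group on the carbon that bears a hydrogen.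

As drawn, from left to right, this step is a [2+2] cycloaddition of two ketenes to a cyclobutane-1,3-dione.

Now follow the atoms into the product, `CC[C@H:2]1[C:8](=O)[C@H:5](C(C)(C)C)[C:4]1=O`. C2-C4 is a new bond, joining the ethyl-bearing carbon to the oxygen-bearing carbon of the other partner. C8-C5 is the other new bond, and it makes the same crosswise link from the opposite side, joining the oxygen-bearing carbon to the carbon with the tert-butyl group. Two bonds form, then, and nothing breaks outright. C2-C8 drops to a single bond, and C5-C4 drops to a single bond. Walk round the product and you meet C2, C4, C5, C8 and then C2 again, a ring of four carbon atoms. C2 and C5 stand opposite each other, each still holding its group and its hydrogen, and both are drawn as stereocentres. C8 and C4 stand opposite each other, each still holding its double bond to oxygen.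

That is what the drawing gives. It leaves open how far the new bonds have come at the saddle point, and for that we turn to the path traced from there down to both ends.

Energies are electronic, at B3LYP-D3(BJ)/def2-SVP in the gas phase, counted from the complex of the two partners; how far a bond has come means the share made of its change in Wiberg bond order between the path's two ends. This step's barrier is 19.6 kcal/mol and its reaction energy -26.4 kcal/mol. At the saddle point C2-C4 measures 1.70 Å (bond order 0.67) and C8-C5 measures 2.69 Å (bond order 0.14). There the two forming bonds have come 43% of their way on the mean; in its class, 68 steps computed alike, the median is 39% and eight of ten lie between 29% and 47%: this step lies inside that span. Up to a reaction energy of -27.8 kcal/mol, their median, these steps make up the more downhill half, with saddle points at a median of 33%; the other half at 43%: in this class the bonds have come less far at the saddle points of the more downhill steps; this step is of the less downhill half. Three classes, computed alike and ordered by their median reaction energies, each with that median and, behind it, the median of how far the bonds have come at its saddle points: a 1,3-dipolar cycloaddition of a nitrone to an alkyne, 223 steps: -43.3 kcal/mol, 31%; this step's class, 68 steps: -27.8 kcal/mol, 39%; a [2+2] cycloreversion of a beta-lactone to a ketene and a carbonyl compound, 143 steps: +25.4 kcal/mol, 62%. Of every 100 steps of this step's class 99 have the bond in C2-C4's place further along at the saddle point, 1 the one in C8-C5's place, and in 0 the two are level or no call can be made; in this step C2-C4 is the further along. Within 10 points of the median of this step's class: there lie eight of ten or more of its steps, and so much a next step of the class has to allow for; less far the more downhill that next step is.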